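Two bonds have to be made in `c1csc([C:6]#[N+:9][O-:5])c1.C[C:8](F)=[CH2:2]>>C[C@@:8]1(F)[C:6](c2cccs2)=[N:9][O:5][CH2:2]1`: C6-C8 and O5-C2. The drawing shows no bond breaking outright, yet C8-C2 drops to a single bond, and C6-N9 goes from a triple bond to a double bond. C6 carries the thiophene ring, C8 carries the fluorine and the methyl group, and C2 is the methylene end of the alkene. In the product, O5 and N9 complete a ring of five atoms.

As drawn, from left to right, this step is a 1,3-dipolar cycloaddition of a nitrile oxide to an alkene.

What has to be known before any number for this step can be trusted? A saddle point has to exist between these structures, and the level that located it has to be named. The saddle point and the minima on both sides were optimised at B3LYP-D3(BJ)/def2-SVP, and at that saddle point the reacting atoms form a ring of five atoms. Every other level met below is a single point on those structures.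

Two questions stay open. How high is the barrier, and how far does its number differ from level to level? Energies are given in electronic energy at B3LYP-D3(BJ)/def2-SVP in the gas phase and a barrier is counted from the separated molecules, unless something else is named. For the height, the calculation gives a 13.3 kcal/mol barrier above the separated molecules, in electronic energy at B3LYP-D3(BJ)/def2-SVP in the gas phase. The step as a whole has a reaction energy that comes to -40.1 kcal/mol between the separate, relaxed molecules of the two sides, in electronic energy at B3LYP-D3(BJ)/def2-SVP in the gas phase.

A sceptic changes one thing at a time. What happens when the basis set alone is changed, at B3LYP-D3(BJ)/def2-TZVP? The single point there yields a 16.2 kcal/mol barrier above the separated molecules, in electronic energy at B3LYP-D3(BJ)/def2-TZVP//B3LYP-D3(BJ)/def2-SVP in the gas phase. For the whole step it has a reaction energy that comes to -35.6 kcal/mol between the separate, relaxed molecules of the two sides, in electronic energy at B3LYP-D3(BJ)/def2-TZVP//B3LYP-D3(BJ)/def2-SVP in the gas phase. With B3LYP-D3(BJ)/def2-SVP as the reference, B3LYP-D3(BJ)/def2-TZVP//B3LYP-D3(BJ)/def2-SVP gives a barrier, counted from the separated molecules, that is 2.9 kcal/mol higher, in electronic energy in the gas phase.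

And when the basis set stays and another functional comes in, at PBE0-D3(BJ)/def2-SVP? This single point yields a 13.8 kcal/mol barrier above the separated molecules, in electronic energy at PBE0-D3(BJ)/def2-SVP//B3LYP-D3(BJ)/def2-SVP in the gas phase. Its figure for the whole step is a reaction energy that comes to -46.0 kcal/mol between the separate, relaxed molecules of the two sides, in electronic energy at PBE0-D3(BJ)/def2-SVP//B3LYP-D3(BJ)/def2-SVP in the gas phase. With B3LYP-D3(BJ)/def2-SVP as the reference, PBE0-D3(BJ)/def2-SVP//B3LYP-D3(BJ)/def2-SVP moves the barrier, counted from the separated molecules, by no more than 0.5 kcal/mol, in electronic energy in the gas phase: the two values count as about the same.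

Two levels remain, each with another functional and another basis set. What does M06-2X/6-311+G(d,p) return for the same structures? Its single point has an 18.6 kcal/mol barrier above the separated molecules, in electronic energy at M06-2X/6-311+G(d,p)//B3LYP-D3(BJ)/def2-SVP in the gas phase, and the whole step has a reaction energy that comes to -46.0 kcal/mol between the separate, relaxed molecules of the two sides, in electronic energy at M06-2X/6-311+G(d,p)//B3LYP-D3(BJ)/def2-SVP in the gas phase. With B3LYP-D3(BJ)/def2-SVP as the reference, M06-2X/6-311+G(d,p)//B3LYP-D3(BJ)/def2-SVP gives a barrier, counted from the separated molecules, that is 5.3 kcal/mol higher, in electronic energy in the gas phase.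

And what does ωB97X-D/def2-TZVP return on those geometries? Here the calculation arrives at a 20.6 kcal/mol barrier above the separated molecules, in electronic energy at ωB97X-D/def2-TZVP//B3LYP-D3(BJ)/def2-SVP in the gas phase. The whole step comes out with a reaction energy that comes to -41.9 kcal/mol between the separate, relaxed molecules of the two sides, in electronic energy at ωB97X-D/def2-TZVP//B3LYP-D3(BJ)/def2-SVP in the gas phase. With B3LYP-D3(BJ)/def2-SVP as the reference, ωB97X-D/def2-TZVP//B3LYP-D3(BJ)/def2-SVP gives a barrier, counted from the separated molecules, that is 7.3 kcal/mol higher, in electronic energy in the gas phase.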